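Which bonds does this step change, and between which named atoms? In `CS[C:3](=[S:8])[O:6][CH2:9][CH2:2]C#N>>CS[C:3]([SH:8])=[O:6].N#C[CH:2]=[CH2:9]`, the cyano group sits on C2, which also carries H2, and C2 is joined to the methylene carbon C9, which carries O6. As drawn, from left to right, this step is a Chugaev elimination. The reactant `CS[C:3](=[S:8])[O:6][CH2:9][CH2:2]C#N` is a single molecule, a dithiocarbonate ester: C3 carries a methylsulfanyl group, O6, and a double bond to S8. The product side holds two separate molecules. One is `CS[C:3](=[O:6])[SH:8]`, with the former H2 on S8. The other is acrylonitrile, `[CH2:9]=[CH:2]C#N`, with the cyano group on C2 and C9 as its methylene end. H2 passes from C2 to S8: H2-S8 forms and C2-H2 breaks. C9-O6 breaks as well. C2-C9 rises to a double bond, O6-C3 rises to a double bond, and C3-S8 drops to a single bond. The geometries come from B3LYP-D3(BJ)/def2-SVP and stay the same at both levels; reaction energies are differences between the separate, relaxed molecules of the two sides; the energies are electronic, in the gas phase. At B3LYP-D3(BJ)/def2-SVP this step's reaction energy is 13.8 kcal/mol; at ωB97M-V/def2-TZVP it is 12.2 kcal/mol; that is a shift of -1.6 kcal/mol. For this class (148 counted steps), the shift has its median at -2.2 kcal/mol; -3.2 kcal/mol to -0.7 kcal/mol holds eight of ten; this step, one of those counted, lies inside that span. On a further step of the class, take 2.2 kcal/mol off the value at B3LYP-D3(BJ)/def2-SVP, and the result estimates its reaction energy at ωB97M-V/def2-TZVP; the margin is 1.5 kcal/mol, as far as that span reaches from the median; the margin is on the shift between the two levels alone, not on how accurate either level is. This step by the rule: 13.8 kcal/mol less 2.2 kcal/mol comes to 11.6 kcal/mol; the calculation at ωB97M-V/def2-TZVP has 12.2 kcal/mol; 0.6 kcal/mol apart, inside the margin.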